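`C[Si-:9](C)[S@H+:7]CCc1ccc(F)cc1>>C[SiH:9](C)[S:7]CCc1ccc(F)cc1`

`C[Si-:9](C)[S@@H+:7]CCc1cc(F)cc(F)c1>>C[SiH:9](C)[S:7]CCc1cc(F)cc(F)c1`

The pair shown is made of two reactions of a single class: each time, from left to right as drawn, a shift of a hydrogen from sulfur to silicon in the Lewis adduct of a silylene with a single thiol molecule, the second half of the insertion into the S-H bond, computed in the gas phase.

Both reactions share their reacting atoms, labelled alike: the silicon Si9 with its two methyl groups, the sulfur S7 and the former H7. In both, a two-carbon chain links S7 to a benzene ring. The left-hand side of each reaction is one molecule in which H7 is bonded to S7, which is also bonded to Si9; S7 bears a formal positive charge and Si9 a formal negative charge. The right-hand side is one neutral molecule with no formal charges, in which Si9 carries the former H7 and S7 has Si9 and the chain as its two neighbours. Si9-H7 is a new bond on the right-hand side, and S7-H7 is lost. The one group that differs is the fluorinated aryl ring at the end of the chain. The 4-fluorophenyl member has one fluorine, on the ring carbon opposite the chain; the 3,5-difluorophenyl member has two fluorines, on the ring carbons meta to the chain. On both sides of each reaction that aryl group stands further off from the reacting atoms: two methylene carbons lie between it and S7.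

One definition serves both members: right-hand side less left-hand side, taken between the reactant and the product, each at its lowest located minimum; lower means further towards the negative; at 1.0 kcal/mol or less apart, two reaction energies are too close to call; the four numbers rest on the structures optimised in the gas phase; what is compared throughout is the electronic reaction energy at B3LYP-D3(BJ)/def2-SVP.

In the gas phase, -53.8 kcal/mol is computed as the reaction energy of the 4-fluorophenyl member, -54.7 kcal/mol as that of the 3,5-difluorophenyl member, 0.9 kcal/mol from each other: no lower member is named.

The reaction energies in a conductor-like polarizable continuum model of acetonitrile are -50.2 kcal/mol (the 4-fluorophenyl member) and -51.7 kcal/mol (the 3,5-difluorophenyl member): a difference of 1.5 kcal/mol, and the 3,5-difluorophenyl member lies lower.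

The difference, the 3,5-difluorophenyl member's reaction energy less the 4-fluorophenyl member's, is what a formal exchange would cost or give: the 3,5-difluorophenyl member's reaction forwards together with the 4-fluorophenyl member's backwards.

On going from the gas phase to the conductor-like model of acetonitrile the reaction energy of the 4-fluorophenyl member shifts by +3.6 kcal/mol, the one of the 3,5-difluorophenyl member by +3.0 kcal/mol: the difference goes from -0.9 kcal/mol to -1.5 kcal/mol, a change of 0.6 kcal/mol.

For this class the count runs over 123 pairs, which draw on 117 reactions: one reaction energy shifts by 4.3 kcal/mol and a pair's difference by 0.5 kcal/mol (median sizes); in eight pairs out of ten the difference changes by 0.9 kcal/mol at most; ranking is possible in the gas phase for 60 pairs: in the conductor-like model of acetonitrile the ranking comes out the same in 38, opposite in none, too close to call in 22; this pair is one of the pairs counted for the class.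

In the case of one more pair from this class, the difference in the gas phase serves as the estimate in the conductor-like model of acetonitrile, to within 0.9 kcal/mol eight times out of ten; of the 60 ranked pairs the ranking survives in 38; for a single reaction energy the median shift is 4.3 kcal/mol: at least twice a difference's 0.5 kcal/mol; the counts compare one setting with the other and give no verdict on the continuum model.

In this pair the difference changes by 0.6 kcal/mol, within the rule's 0.9 kcal/mol; no ranking can be given in the gas phase; in the conductor-like model of acetonitrile the 3,5-difluorophenyl member is the lower.

How often such an estimate holds was counted on some computed cases of the class; for further cases it may hold less often.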